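Start with the groups in the drawing: `O=[C:2]1[O:4][C@H:9]2[CH:8]=[CH:6][C@:5]1(C(F)(F)F)[CH:7]=[C:11]2c1ncco1>>O=[C:2]=[O:4].FC(F)(F)[c:5]1[cH:6][cH:8][cH:9][c:11](-c2ncco2)[cH:7]1`. Bridgehead C5 carries the trifluoromethyl group and the carbonyl carbon C2. The other bridgehead, C9, carries one hydrogen and the ring oxygen O4. Next to C9 stands C11, which carries the oxazole ring.

As drawn, from left to right, this step is a retro-Diels-Alder loss of carbon dioxide from the bicyclic adduct of a 2-pyrone and an alkyne.

Two bonds break, C5-C2 and C9-O4. The bridge atoms C2 and O4 leave as carbon dioxide, and C5, C6, C8, C9, C11 and C7 remain as a benzene ring.

The forecaster reasoned that this rigid cage should shed carbon dioxide on gentle warming. It expected an early transition state with both bridge bonds stretched only slightly. The forecaster also reasoned that a new benzene ring and a molecule as stable as carbon dioxide should outweigh the cost of the two broken bonds. The forecaster thought that the trifluoromethyl group and the oxazole ring would extend conjugation into the new ring, but it was mistaken about the trifluoromethyl group, which has no π system.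

How high is the climb to the saddle point? Unless something else is named, an energy here is an electronic energy at ωB97M-V/def2-TZVP on geometries from B3LYP-D3(BJ)/def2-SVP in the gas phase, and a barrier is counted from the reactant at its lowest located minimum. On that footing, the climb from the bicycle is a 20.0 kcal/mol barrier in electronic energy above the reactant at its lowest located minimum at ωB97M-V/def2-TZVP//B3LYP-D3(BJ)/def2-SVP in the gas phase. The blind forecast of 23.0 kcal/mol for the barrier in electronic energy above the reactant at its lowest located minimum at ωB97M-V/def2-TZVP//B3LYP-D3(BJ)/def2-SVP in the gas phase came out 3.0 kcal/mol too high.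

The same saddle point can be counted in other kinds of energy. The first correction brings an 18.3 kcal/mol barrier in electronic energy with zero-point energy above the reactant at its lowest located minimum at ωB97M-V/def2-TZVP//B3LYP-D3(BJ)/def2-SVP in the gas phase. Next on the ladder comes an 18.5 kcal/mol barrier in enthalpy above the reactant at its lowest located minimum at ωB97M-V/def2-TZVP//B3LYP-D3(BJ)/def2-SVP in the gas phase.

The free energy of activation is the difference in free energy between the transition state and the reactant, the quantity that fixes a rate. The plain version of it is an 18.0 kcal/mol barrier in free energy (harmonic, 1 atm) above the reactant at its lowest located minimum at ωB97M-V/def2-TZVP//B3LYP-D3(BJ)/def2-SVP in the gas phase. Its counterpart with the low modes handled separately is an 18.1 kcal/mol barrier in free energy (low modes after Grimme, 1 atm) above the reactant at its lowest located minimum at ωB97M-V/def2-TZVP//B3LYP-D3(BJ)/def2-SVP in the gas phase. Changing the standard state brings an 18.0 kcal/mol barrier in free energy (harmonic, 1 M) above the reactant at its lowest located minimum at ωB97M-V/def2-TZVP//B3LYP-D3(BJ)/def2-SVP in the gas phase and an 18.1 kcal/mol barrier in free energy (low modes after Grimme, 1 M) above the reactant at its lowest located minimum at ωB97M-V/def2-TZVP//B3LYP-D3(BJ)/def2-SVP in the gas phase.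

There is also the question of where the count begins. With one molecule on the left, the other starting point is the end of the path itself, and from there the calculation has a 20.0 kcal/mol barrier in electronic energy above the minimum at the reactant end of the path at ωB97M-V/def2-TZVP//B3LYP-D3(BJ)/def2-SVP in the gas phase.

Where does the step lead?

The path has a reaction energy in electronic energy between the minima at the two ends of the path at ωB97M-V/def2-TZVP//B3LYP-D3(BJ)/def2-SVP in the gas phase that comes to -48.7 kcal/mol. The geometry method has a reaction energy in electronic energy between the minima at the two ends of the path at B3LYP-D3(BJ)/def2-SVP in the gas phase that comes to -53.8 kcal/mol. The step has a reaction energy in electronic energy between the separate, relaxed molecules of the two sides at ωB97M-V/def2-TZVP//B3LYP-D3(BJ)/def2-SVP in the gas phase that comes to -45.5 kcal/mol. The blind forecast of -52.0 kcal/mol for the reaction energy in electronic energy between the separate, relaxed molecules of the two sides at ωB97M-V/def2-TZVP//B3LYP-D3(BJ)/def2-SVP in the gas phase came out 6.5 kcal/mol too low.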